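Looking at `CCO[C@:7]1(C)[C:1](=O)[CH:6]=[C:8]1C>>CCO/[C:7](C)=[C:8](\C)[CH:6]=[C:1]=O`, the one bond that has to break is C1-C7. No bond forms between atoms that start out apart. C1-C6 rises to a double bond, C8-C7 rises to a double bond, and C6-C8 drops to a single bond. The reactant is a four-membered ring holding a ketone, and the product is an open chain. C1 carries the carbonyl oxygen, C6 a hydrogen, C8 a methyl group, and C7 both a methyl group and the ethoxy group.

As drawn, from left to right, this step is an electrocyclic ring opening of a cyclobutenone to a vinylketene.

Before I plan around this step, I want a height for it. How high is the barrier? And when someone quotes one number for it, where does the count begin, and which method stands behind it?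

To keep the numbers straight, the level is ωB97M-V/def2-TZVP//B3LYP-D3(BJ)/def2-SVP in the gas phase and the energies are given in electronic energy, unless something else is named; a barrier is counted from the reactant at its lowest located minimum. On that footing the step needs a barrier of 29.1 kcal/mol in electronic energy above the reactant at its lowest located minimum at ωB97M-V/def2-TZVP//B3LYP-D3(BJ)/def2-SVP in the gas phase.

Now the starting point. One molecule goes in here, so there are no separated partners to count from. The path itself begins at a minimum of its own, though. That start gives a barrier of 28.0 kcal/mol in electronic energy above the minimum at the reactant end of the path at ωB97M-V/def2-TZVP//B3LYP-D3(BJ)/def2-SVP in the gas phase.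

Then the method. I keep the same structures and change only the way the energy is worked out at them. Side by side, the barrier in electronic energy above the reactant at its lowest located minimum in the gas phase, always with the saddle point and the minima on both sides as optimised at B3LYP-D3(BJ)/def2-SVP, comes to 24.8 kcal/mol at B3LYP-D3(BJ)/def2-SVP, 26.2 kcal/mol at B3LYP/6-31G(d), 29.2 kcal/mol at ωB97X-D/def2-TZVP and 29.1 kcal/mol at ωB97M-V/def2-TZVP.

Now two of those methods, each against the one that made the structures. Set against B3LYP-D3(BJ)/def2-SVP, B3LYP/6-31G(d)//B3LYP-D3(BJ)/def2-SVP raises the barrier, counted from the reactant at its lowest located minimum, by 1.4 kcal/mol, both in electronic energy in the gas phase. In the same way, set against B3LYP-D3(BJ)/def2-SVP, ωB97X-D/def2-TZVP//B3LYP-D3(BJ)/def2-SVP raises the barrier, counted from the reactant at its lowest located minimum, by 4.5 kcal/mol, both in electronic energy in the gas phase.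

That leaves the other end of the path: where does the step lead, once the open chain has formed? The step has a reaction energy of 1.0 kcal/mol in electronic energy between the minima at the two ends of the path at ωB97M-V/def2-TZVP//B3LYP-D3(BJ)/def2-SVP in the gas phase. The same path has a reaction energy of -1.0 kcal/mol in electronic energy between the minima at the two ends of the path at B3LYP-D3(BJ)/def2-SVP in the gas phase.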